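In `C[C:2]([CH:8]=[CH2:4])=[CH2:7].O=C1C[C:9](=[CH2:1])C(=O)O1>>C[C:2]1=[CH:8][CH2:4][CH2:1][C@@:9]2(CC(=O)OC2=O)[CH2:7]1`, the diene carries one methyl group, on its inner carbon C2; the other inner carbon, C8, bears a hydrogen, and the two ends, C4 and C7, are methylene carbons. The partner is a cyclic anhydride with a five-membered ring, in which two carbonyl groups are joined through the ring oxygen and, on their other side, through a ring methylene group and C9. Its reacting double bond lies outside that ring, between the methylene end C1 and the ring carbon C9. C9 has a ring carbonyl group directly on one side and the ring methylene group on the other, while C1 bears hydrogens alone. The diene end C4 bonds to the methylene end, and C4-C1 forms; the diene end C7 bonds to the ring carbon, and C7-C9 forms. In the same step C4-C8 drops to a single bond, C2-C7 drops to a single bond, C1-C9 drops to a single bond, and C8-C2 rises to a double bond. The new ring has six atoms: C2, C8, C4, C1, C9 and C7. C9 now has four carbon neighbours and belongs to this ring and the anhydride ring alike.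

32 reactions that we have computed ourselves make up a card (a summary in numbers, counted over reactions of one class) of this reaction's class: each is, as drawn, a Diels-Alder reaction; they all pair itaconic anhydride with a 1-substituted or 2-substituted open-chain diene, or a monosubstituted or 1,1-disubstituted alkene with a 2-substituted one; of each the card counts the path that puts the dienophile's carbonyl group on its double bond endo (under the diene, towards its two inner carbons) and places the carbon that bears it 1,3 to the diene's substituted carbon on the new ring. Measured from the separated molecules, every barrier here is an electronic energy at ωB97M-V/def2-TZVP//B3LYP-D3(BJ)/def2-SVP in the gas phase. Eight of ten barriers of the card lie between 14.7 kcal/mol and 19.2 kcal/mol; the median is 17.0 kcal/mol. For a member left out, the estimate by the others' median lies 1.8 kcal/mol from its calculated barrier on the mean; it comes within two kcal/mol for 59% of the members. Estimated from the other members alone, this reaction's barrier is 17.3 kcal/mol. Computed, this reaction's barrier comes to 16.2 kcal/mol. This reaction's barrier falls inside the span of eight of ten of the card's barriers. The estimate missed by 1.1 kcal/mol, too high; that is smaller than the card's mean error of 1.8 kcal/mol. The two forming bonds go by length on the card: the shorter of each reaction with the shorter ones, the longer with the longer; at the saddle point, the shorter forming bond (C4-C1 here) spans 2.03 Å to 2.13 Å over the card's middle eight tenths, is estimated at 2.09 Å and calculated at 2.07 Å; the longer forming bond (C7-C9 here) spans 2.41 Å to 2.57 Å over the card's middle eight tenths, is estimated at 2.48 Å and calculated at 2.52 Å.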